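A: The forecaster saw the two drawn structures, the list of bonds that change, and the method. It saw no energy, no distance and no bond order. The chain is `C/[N:2]=[C:3](N)\[C:4](N)=[CH:5]\N` and the ring is `C[N:2]1[CH:5](N)[C:4](N)=[C:3]1N`.

B: What do the drawings alone tell?

A: N2 and C5 are the two ends of a chain of four atoms. C5-N2 forms, so a ring of four atoms closes. C4-C5 drops to a single bond, C3-C4 rises to a double bond, and C3-N2 drops to a single bond. Amino groups stand on C3, C4 and C5, and a methyl group stands on N2.

B: How did the forecaster get from there to a position for the saddle point?

A: The forecaster reasoned that closing a small ring gives up conjugation and should cost energy. It reasoned that the saddle point should therefore lie toward the product side. The new bond was expected to be fairly short there.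

B: And the height of the barrier?

A: The forecaster argued that the amino groups would push electrons along the chain toward N2. It thought that the amino group on C5 would steady positive character growing on that carbon. The forecaster concluded that this help should take something off the intrinsic cost of the closure, and that the same polarization would shorten the new bond further.

B: Then the calculation. What does the geometry give?

A: The saddle point has a C5-N2 distance of 2.13 Å at the transition state, and the closed ring has a C5-N2 distance of 1.55 Å at the product end of the path.

B: How far has the bond come by its order?

A: A word on terms: the bond orders are of Wiberg's kind, in the IAO basis and the charges are IAO charges, at B3LYP-D3(BJ)/def2-SVP. The calculation gives C5-N2 with a bond order of 0.44 at the transition state, and C5-N2 stands at 47% of its change in bond order. The chain shows C4-C5 with a bond order of 1.13, C3-C4 with a bond order of 1.47 and C3-N2 with a bond order of 1.20.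

B: Is there a pause anywhere on the way?

A: By the calculation, along the path the bonds change in one stage.

B: What about the charge that was pictured on C5?

A: The calculation gives a charge of -0.04 e on C5 at the reactant end of the path and a charge of 0.05 e on C5 at the transition state. For the other terminus it gives a charge of -0.37 e on N2 at the reactant end of the path and a charge of -0.43 e on N2 at the transition state.

B: Now the energies.

A: The convention comes before them: energies are given in electronic energy at ωB97M-V/def2-TZVP//B3LYP-D3(BJ)/def2-SVP in the gas phase, unless something else is named, and a barrier is counted from the minimum at the reactant end of the path. The calculation gives a barrier of 44.8 kcal/mol in electronic energy above the minimum at the reactant end of the path at ωB97M-V/def2-TZVP//B3LYP-D3(BJ)/def2-SVP in the gas phase. For the step as a whole it gives a reaction energy of 23.8 kcal/mol in electronic energy between the minima at the two ends of the path at ωB97M-V/def2-TZVP//B3LYP-D3(BJ)/def2-SVP in the gas phase.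

B: Then the verdicts, item by item. The distance?

A: On the new bond, the blind forecast of 1.98 Å for C5-N2 at the transition state came out 0.15 Å too short, which counts as a hit.

B: The position of the saddle point?

A: The blind forecast that the transition state would be late does not hold: the saddle point is central.

B: And the barrier?

A: On the height, the blind forecast of 34.0 kcal/mol for the barrier in electronic energy above the minimum at the reactant end of the path at ωB97M-V/def2-TZVP//B3LYP-D3(BJ)/def2-SVP in the gas phase came out 10.8 kcal/mol too low.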